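Start with the drawing, `FC(F)(F)[C@@H:5]([CH:6]=[CH2:9])[CH2:2][C:1](c1ccccc1)=[CH2:8]>>FC(F)(F)/[CH:5]=[CH:6]/[CH2:9][CH2:8][C:1](c1ccccc1)=[CH2:2]`, and ask yourself: which groups sit on or next to the reacting atoms? C5 carries the trifluoromethyl group and one hydrogen, and it is a stereocentre as drawn. C1 carries the phenyl group. C6 bears one hydrogen, C2 bears two, and the chain ends C9 and C8 are both methylene ends. The step drawn here, read from left to right, is a Cope rearrangement. What is the reactant, then? It is an open chain of six carbons, running C9, C6, C5, C2, C1, C8, with a double bond at each end, C9-C6 and C1-C8, and the single bond C5-C2 in the middle. Which bonds change? The two methylene ends join: C9-C8 forms. The middle of the chain comes apart: C5-C2 breaks. C9-C6 drops to a single bond, and so does C1-C8. C6-C5 rises to a double bond, and so does C2-C1. Where is the ring? At the saddle point, the six reacting atoms form a ring, and its shape is a boat. And what is new in the product, `[CH2:2]=[C:1]([CH2:8][CH2:9]/[CH:6]=[CH:5]/C(F)(F)F)c1ccccc1`? C5 is no longer a stereocentre: it bears the trifluoromethyl group on a trans double bond. C2 has become a methylene end, on the double bond to C1. Electronic energies in the gas phase, barriers from the reactant at its lowest located minimum; both levels on geometries from B3LYP-D3(BJ)/def2-SVP. -0.3 kcal/mol: by so much this step's barrier moves from B3LYP-D3(BJ)/def2-SVP, 37.6 kcal/mol, to B3LYP-D3(BJ)/def2-TZVP, 37.3 kcal/mol. Among the 506 steps of its class computed alike the median move is -0.3 kcal/mol; between -1.0 kcal/mol and +0.7 kcal/mol lie eight of ten: this step lies inside that span. A small median move, -0.3 kcal/mol: the allowance is what to mind; what carries over to a next step computed alike is the barrier at B3LYP-D3(BJ)/def2-SVP plus the class's median, with an allowance of 1.0 kcal/mol, as an estimate of the barrier at B3LYP-D3(BJ)/def2-TZVP: eight of ten or more of the counted steps lay inside. If nothing is added, this step's barrier at B3LYP-D3(BJ)/def2-SVP is 0.3 kcal/mol off the one at B3LYP-D3(BJ)/def2-TZVP; once the median is added the distance is 0.0 kcal/mol (the sum: 37.3 kcal/mol): within the allowance. This step is one of the 506 steps counted. B3LYP-D3(BJ)/def2-TZVP puts this step's barrier too low: on the same geometries ωB97M-V/def2-TZVP gives 44.9 kcal/mol.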